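`CS(=O)(=O)[C-:1]([N+:5](C)=[CH2:6])[C:9](C(F)F)=[O:7]`

Which bonds have to be made and broken, with C6-O7 as the new one, in `CS(=O)(=O)[C-:1]([N+:5](C)=[CH2:6])[C:9](C(F)F)=[O:7]>>CS(=O)(=O)[C:1]1=[C:9](C(F)F)[O:7][CH2:6][N:5]1C`?

The step drawn here, read from left to right, is a ring closure of an acyl azomethine ylide to a 4-oxazoline.

The one bond to make is C6-O7, and as drawn no bond has to break outright. On the left stands an open chain with formal charges on neighbouring atoms: C1 carries the minus charge and N5 the plus charge. C1 is bonded to the sulfur of a methylsulfonyl group, to N5 and to the carbonyl carbon C9. N5 bears a methyl group and is joined by a double bond to C6, a methylene end. C9 bears a difluoromethyl group and is joined by a double bond to O7. On the right stands a molecule with no formal charges, and it holds one five-membered ring. The ring runs from N5 through C1, C9 and O7 to C6, which is bonded back to N5. C1-C9 rises to a double bond. N5-C6 drops to a single bond. C9-O7 drops to a single bond as well, and O7 ends with two single bonds, one to C9 and one to C6.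

The geometries come from B3LYP-D3(BJ)/def2-SVP and stay the same at both levels; a reaction energy is the difference between the reactant and the product, each at its lowest located minimum; the energies are electronic, in the gas phase. This step's reaction energy reads -9.3 kcal/mol at B3LYP/def2-SVP and -8.0 kcal/mol at B3LYP-D3(BJ)/def2-SVP: the reaction energy shifts by +1.3 kcal/mol. Within the class, over 55 counted steps, the shift has its median at +1.0 kcal/mol; +0.4 kcal/mol to +1.7 kcal/mol holds eight of ten; among those counted, this step lies inside that span. Given a further step of the class, add 1.0 kcal/mol to its reaction energy at B3LYP/def2-SVP to estimate the one at B3LYP-D3(BJ)/def2-SVP, with a margin of 0.7 kcal/mol, that span's farthest reach from its median; that margin is on the change of level alone; a margin of more than half the median (0.7 kcal/mol on 1.0 kcal/mol) leaves the sign of the shift settled in eight cases of ten and its size open between +0.4 kcal/mol and +1.7 kcal/mol: what carries over is which way, not how far. Applied to this step, the rule turns -9.3 kcal/mol into -8.3 kcal/mol (plus 1.0 kcal/mol), against -8.0 kcal/mol at B3LYP-D3(BJ)/def2-SVP; the two values lie 0.3 kcal/mol apart, inside the margin; the rule aside, 1.3 kcal/mol separates the value at B3LYP/def2-SVP from the value at B3LYP-D3(BJ)/def2-SVP.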